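Start with what sits around the reacting atoms. In `COC(=O)[N-:3][N+:7](C)=[CH2:9]` the nitrogen N3 carries a formal negative charge and is bonded to the carbonyl carbon of a methyl carbamate group. Its neighbour N7 carries the formal positive charge and a methyl group, and it is double-bonded to the terminal methylene C9. The other molecule, `C[Se][CH:6]=[CH2:5]`, is a vinyl selenide: C6 bears the methylselanyl group and C5 is the unsubstituted methylene end.

The product `COC(=O)[N:3]1[N:7](C)[CH2:9][C@@H:6]([Se]C)[CH2:5]1` is a five-membered ring holding the two nitrogens next to each other. To get there, C9-C6 forms and N3-C5 forms. In the drawing, C9-N7 drops to a single bond and C6-C5 drops to a single bond as well. The selenium substituent ends up on the ring carbon next to C9, and the carbamate nitrogen is joined to the plain methylene. The saddle point that was located has the endo shape. It and the minima on both sides were optimised at B3LYP-D3(BJ)/def2-SVP, and each of the other levels is a single point on those geometries.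

For someone planning chemistry around this step, the useful questions are plain ones. How high is the barrier at the level that gave the geometries? What does the number become when the same structures are evaluated again at the two other levels? And what is the energy of ring closure?

A word on the bookkeeping comes before any energy: what follows is electronic energy at B3LYP-D3(BJ)/def2-SVP in the gas phase wherever nothing else is named, with each barrier counted from the separated molecules.

The shifts come next, one level after the other. In the calculation, going from B3LYP-D3(BJ)/def2-SVP to PBE0-D3(BJ)/def2-TZVP//B3LYP-D3(BJ)/def2-SVP, in electronic energy in the gas phase, raises the barrier, counted from the separated molecules, by 3.0 kcal/mol. For the third level, going from B3LYP-D3(BJ)/def2-SVP to ωB97M-V/def2-TZVP//B3LYP-D3(BJ)/def2-SVP, in electronic energy in the gas phase, raises the barrier, counted from the separated molecules, by 5.0 kcal/mol.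

Now the barriers themselves, in the same order: on the geometries optimised at B3LYP-D3(BJ)/def2-SVP, the saddle point's and those of the minima on both sides, the barrier in electronic energy above the separated molecules in the gas phase comes to 0.5 kcal/mol at B3LYP-D3(BJ)/def2-SVP, 3.5 kcal/mol at PBE0-D3(BJ)/def2-TZVP and 5.5 kcal/mol at ωB97M-V/def2-TZVP.

The reaction energies belong in a paragraph of their own. The geometry's own level gives a reaction energy in electronic energy between the separate, relaxed molecules of the two sides at B3LYP-D3(BJ)/def2-SVP in the gas phase that comes to -48.3 kcal/mol. The next single point yields a reaction energy in electronic energy between the separate, relaxed molecules of the two sides at PBE0-D3(BJ)/def2-TZVP//B3LYP-D3(BJ)/def2-SVP in the gas phase that comes to -50.6 kcal/mol. The third level returns a reaction energy in electronic energy between the separate, relaxed molecules of the two sides at ωB97M-V/def2-TZVP//B3LYP-D3(BJ)/def2-SVP in the gas phase that comes to -50.7 kcal/mol.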